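`C/[CH:6]=[C:7](\C(F)F)[O:5][B:1](C)C.[CH2:4]=[O:9]`

The ring to keep in view has six atoms: B1, O5, C7, C6, C4 and O9. The step as drawn: `C/[CH:6]=[C:7](\C(F)F)[O:5][B:1](C)C.[CH2:4]=[O:9]>>C[C@@H:6]([C:7](C(F)F)=[O:5])[CH2:4][O:9][B:1](C)C`. The step drawn here, read from left to right, is an aldol addition of a boron enolate to an aldehyde over a ring of six in which boron passes from the enolate's oxygen to the aldehyde's.

On the left stands the boron enolate `C/[CH:6]=[C:7](/[O:5][B:1](C)C)C(F)F`, in which O5 bridges B1 and C7, and C6 and C7 share the double bond. Its partner is formaldehyde, `[CH2:4]=[O:9]`, with a double bond between the methylene carbon C4 and O9. On the right stands a single molecule, `C[B:1](C)[O:9][CH2:4][C@@H:6](C)[C:7](=[O:5])C(F)F`, a ketone with its carbonyl group at C7 and O5 and a boron-oxygen bond at the far end of the new chain.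

Two bonds are new on the product side. C6-C4 forms and links the two carbon skeletons; B1-O9 forms and gives boron its new oxygen. O5-B1 breaks. C7-O5 rises to a double bond, while C6-C7 drops to a single bond and O9-C4 drops to a single bond.

At the reacting atoms, B1 carries two methyl groups and C7 a difluoromethyl group. C6 carries a methyl group, drawn trans to O5 across the enolate's double bond. In the product, C6 is a stereocentre, drawn with one definite configuration.

A single level serves throughout, B3LYP-D3(BJ)/def2-SVP in the gas phase, for geometries and harmonic frequencies too; the two reaction energies told here are taken between the separate, relaxed molecules of the two sides, as the product side's energy less the reactant side's; in this class two molecules become one. A correction of +4.7 kcal/mol leads from this step's reaction energy of -32.8 kcal/mol in electronic energy to -28.1 kcal/mol with zero-point energy. Zero-point energy is what vibrations hold even at absolute zero; one molecule made from two has more vibrations than the two had together. Whatever the class, over 22,029 computed steps in which two molecules become one, the largest with 28 non-hydrogen atoms, the corrections centre on a median of +4.5 kcal/mol, with four in five between +3.4 kcal/mol and +5.6 kcal/mol; without a class to go by, the estimate is the electronic reaction energy plus 4.5 kcal/mol, give or take 1.1 kcal/mol. That count is mostly of cycloadditions, though, and a whole class of any kind can lie outside its margin. In this one class 54 steps are counted: median correction +4.2 kcal/mol, four fifths of them between +3.5 kcal/mol and +4.8 kcal/mol; this step lies inside that range. The reaction energy with zero-point energy of a further step of this class is estimated by its electronic reaction energy plus 4.2 kcal/mol, the margin being 0.7 kcal/mol, that range's farthest reach from its median; the two margins come from how far the corrections scatter; the error of the level itself is in neither. This step by the coarser rule: -28.3 kcal/mol, against -28.1 kcal/mol from the calculation, a gap of 0.2 kcal/mol, inside that rule's margin of 1.1 kcal/mol. With the class's median instead, -32.8 kcal/mol plus 4.2 kcal/mol makes -28.6 kcal/mol, 0.5 kcal/mol away from the computed -28.1 kcal/mol, inside the class's margin of 0.7 kcal/mol; the nearer estimate is the coarser one.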